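On seeing `CCC/[C:1](C)=[S+:8]/[O-:3].c1ccc([C:7]#[CH:2])nc1>>CCC[C@@:1]1(C)[S:8][O:3][C:7](c2ccccn2)=[CH:2]1` the forecaster thought of a carbon-sulfur-oxygen unit closing onto a triple bond. The step drawn here, read from left to right, is a 1,3-dipolar cycloaddition of a sulfine (a thiocarbonyl oxide) to an alkyne. Partner A is `CCC/[C:1](C)=[S+:8]/[O-:3]`, which bears C1, O3 and S8, and partner B is `[CH:2]#[C:7]c1ccccn1`, which bears C2 and C7.

What can be read off the drawing? S8 is bonded to both C1 and O3, with a positive formal charge on S8 and a negative one on O3. C1 carries a methyl and a propyl group, C7 carries the pyridyl ring, and C2 carries a hydrogen. The two new bonds are C1-C2 and O3-C7, and they close a five-membered ring. In the product C1-S8 is a single bond and C2-C7 a double bond.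

Which new bond should go ahead? The forecaster reasoned that O3 would be the more nucleophilic end of partner A. It reasoned, probably mistakenly, that the pyridyl ring would make C7 the more electrophilic alkyne carbon (such a ring usually makes the far carbon, here C2, the more electrophilic one). O3-C7 was therefore expected to be the more advanced bond and the shorter of the two at the saddle point. C1-C2 was expected to stay the longer one, hampered by the two alkyl groups on C1.

How costly should the step be? The forecaster argued that an alkyne should be a stiff partner and that the new quaternary centre at C1 should add to the cost. It reasoned that the weak carbon-sulfur pi bond of partner A should pay back part of this. Where should the saddle point lie? The forecaster reasoned that both new bonds would still be long there and that partner A would already be bent. It concluded that the transition state should be central.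

Three things have to be known now: how long the new bonds are, how far they have come, and how high the saddle point lies. But is the structure a true saddle point at all? The optimised structure has a single imaginary frequency of 395i cm-1, and the path runs in one stage.

How long is the carbon-carbon contact? The saddle point has C1-C2 at 2.09 Å at the transition state; the forecast of 2.35 Å for C1-C2 came out 0.26 Å too long. And the carbon-oxygen contact? Here the structure has O3-C7 at 2.42 Å. The forecast of 2.05 Å for O3-C7 came out 0.37 Å too short. What do these two bonds reach at the far end? The path closes with C1-C2 at 1.51 Å at the product end of the path and O3-C7 at 1.37 Å.

The bond orders are of Wiberg's kind, in the IAO basis and the charges are IAO charges, at B3LYP-D3(BJ)/def2-SVP. How far have the two new bonds come? The calculation assigns C1-C2 with a bond order of 0.41 at the transition state and O3-C7 with a bond order of 0.20. The bonds already present in the partners stand at C1-S8 with a bond order of 1.24, C2-C7 with a bond order of 2.44 and S8-O3 with a bond order of 1.18. Counted as progress, C1-C2 has made 40% of its change in bond order, and O3-C7 has made 19% of its change in bond order. The forecast that O3-C7 would be the more advanced and shorter of the two bonds does not hold. The two forming bonds have made 29% of their change in bond order on average. The blind forecast that the transition state would be central does not hold: the transition state is early.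

What does the climb cost, and who pays? Barriers are counted from the complex of the two partners; unless something else is named they are given in electronic energy, in the gas phase, at ωB97M-V/def2-TZVP//B3LYP-D3(BJ)/def2-SVP. Partner A needs 17.8 kcal/mol of electronic energy to distort partner A into its transition-state shape at B3LYP-D3(BJ)/def2-SVP in the gas phase. Partner B needs 8.6 kcal/mol of electronic energy to distort partner B into its transition-state shape at B3LYP-D3(BJ)/def2-SVP in the gas phase. Between the two stands an electronic interaction energy of -13.2 kcal/mol between the two distorted partners at the transition state at B3LYP-D3(BJ)/def2-SVP in the gas phase. Over the whole path the calculation has a reaction energy in electronic energy between the minima at the two ends of the path at ωB97M-V/def2-TZVP//B3LYP-D3(BJ)/def2-SVP in the gas phase that comes to -45.6 kcal/mol.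

How high is the saddle point, then? With the saddle point and the minima on both sides kept as optimised at B3LYP-D3(BJ)/def2-SVP, the barrier in electronic energy above the complex of the two partners in the gas phase comes to 22.4 kcal/mol at B3LYP-D3(BJ)/def2-SVP, 26.0 kcal/mol at M06-2X/6-311+G(d,p), 21.0 kcal/mol at PBE0-D3(BJ)/def2-SVP, 27.3 kcal/mol at ωB97X-D/6-311+G(d,p) and 29.0 kcal/mol at ωB97M-V/def2-TZVP; the blind forecast of 23.0 kcal/mol for the barrier in electronic energy above the complex of the two partners at ωB97M-V/def2-TZVP//B3LYP-D3(BJ)/def2-SVP in the gas phase came out 6.0 kcal/mol too low.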